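`C[N-:7][N+:4]#[C:1]C(F)(F)F.C[C:6]#[C:9]C=O`

The case turns on a ring of five atoms: C1, N4 and N7 from one partner, C6 and C9 from the other. In `C[N-:7][N+:4]#[C:1]C(F)(F)F` the chain C1, N4, N7 carries a triple bond between C1 and N4 and a single bond between N4 and N7, with a formal positive charge on N4 and a formal negative charge on N7. C1 bears the trifluoromethyl group and N7 a methyl group. In `C[C:6]#[C:9]C=O` the triple bond is C6-C9; C6 bears a methyl group and C9 an aldehyde group. In `C[n:7]1[n:4][c:1](C(F)(F)F)[c:6](C)[c:9]1C=O` these atoms are closed into a ring, and every one of those groups stays on its atom. Two bonds form, C1-C6 and N7-C9, and each joins one partner to the other. By bond order is meant the Wiberg bond order in the IAO basis. By that measure three bonds already in place, C1-N4, N4-N7 and C6-C9, go down in order along the path.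

As drawn, from left to right, this step is a 1,3-dipolar cycloaddition of a nitrile imine to an alkyne.

The drawn structures settle which atoms end up joined; they leave the course of the change open. Where on the path does the transition state lie? How high is it? Do the two new bonds change together or one after the other? The discussion keeps to the one computed path, from the reactant end toward the product end.

The level is B3LYP-D3(BJ)/def2-SVP in the gas phase and the energies are given in electronic energy, unless something else is named; a barrier is counted from the complex of the two partners. At the saddle point of the path the contacts to inspect are C1-C6 and N7-C9: at 17% of the stretch of the path in which the bonds change the electronic energy at B3LYP-D3(BJ)/def2-SVP in the gas phase is 6.6 kcal/mol above the complex of the two partners, with C1-C6 at 2.21 Å (bond order 0.28), N7-C9 at 2.67 Å (0.12). The calculation gives a barrier of 6.6 kcal/mol in electronic energy above the complex of the two partners at B3LYP-D3(BJ)/def2-SVP in the gas phase. A second computed value for the same climb is a barrier of 10.3 kcal/mol in electronic energy above the complex of the two partners at ωB97M-V/def2-TZVP//B3LYP-D3(BJ)/def2-SVP in the gas phase. How far along the stretch does that structure stand? The transition state lies at 17% of the stretch of the path in which the bonds change, and judged by how far the bond changes have come, the transition state is early.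

The two new bonds remain to be told apart. Which of them changes in advance of the other? Along the path C1-C6 changes before N7-C9. Each also has its own midpoint on the path, and the two midpoints can be named. C1-C6 is half changed at 37% of the stretch of the path in which the bonds change, and N7-C9 is half changed at 65% of that stretch. Is the change split into separate stages along the path? Along the path the bonds change in one stage.

What remains to look at is the closing part of the stretch, where the same two contacts can be read again: at 98% of the stretch of the path in which the bonds change the electronic energy at B3LYP-D3(BJ)/def2-SVP in the gas phase is 80.2 kcal/mol below the complex of the two partners, with C1-C6 at 1.45 Å (bond order 1.23), N7-C9 at 1.46 Å (1.14). At 98% of that stretch the path is not yet at its end: the energy there lies 31.0 kcal/mol above the minimum at the product end of the path. The whole path carries a -111.2 kcal/mol reaction energy in electronic energy between the minima at the two ends of the path at B3LYP-D3(BJ)/def2-SVP in the gas phase.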